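A: Start with the groups in `Fc1ccc([C@@H:4]([CH:6]=[CH2:2])[O:5][C:8](C(F)(F)F)=[NH:3])cc1>>Fc1ccc(/[CH:4]=[CH:6]\[CH2:2][NH:3][C:8](C(F)(F)F)=[O:5])cc1`. On the left, C4 carries the fluorophenyl ring, O5 and the vinyl carbon C6. C8 carries the trifluoromethyl group, O5 and N3, and C2 is a methylene end.

B: Which bonds must change?

A: N3-C2 forms and O5-C4 breaks. C6-C2 drops to a single bond and C4-C6 rises to a double bond. N3-C8 drops to a single bond and C8-O5 rises to a double bond.

A: The step drawn here, read from left to right, is a [3,3]-sigmatropic rearrangement of an allylic imidate to an amide (the Overman type).

B: Which atoms take part?

A: O5, C4, C6, C2, N3 and C8 make up a ring of six atoms at the transition state, a chair.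

B: From the structures alone, what would one expect for the height of the climb?

A: It reasoned that the trifluoromethyl group on C8 would weaken the carbon-oxygen bond toward cleavage and that the aryl group on C4 would stabilize the growing positive character there. The forecaster judged that both effects would lower the barrier somewhat. The forecaster reasoned that the cis alkene of the product would raise it again.

B: And the overall energy change?

A: The step should run downhill. The forecaster argued that trading an imidate for an amide would be strongly favorable. It thought that conjugation of the new alkene with the ring would add more, while the cis geometry and the lost terminal double bond would take a little back, though it was mistaken about the terminal double bond, since trading that for a more substituted internal one is stabilizing.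

B: Then fix the terms before any value.

A: Here energies are given in electronic energy at ωB97M-V/def2-TZVP//B3LYP-D3(BJ)/def2-SVP in the gas phase, unless something else is named, and a barrier is counted from the reactant at its lowest located minimum.

B: How high is the climb?

A: The calculation arrives at a barrier in electronic energy above the reactant at its lowest located minimum at ωB97M-V/def2-TZVP//B3LYP-D3(BJ)/def2-SVP in the gas phase that comes to 35.6 kcal/mol. As to the height of the climb, the blind forecast of 29.0 kcal/mol for the barrier in electronic energy above the reactant at its lowest located minimum at ωB97M-V/def2-TZVP//B3LYP-D3(BJ)/def2-SVP in the gas phase was 6.6 kcal/mol too low.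

B: And the two ends of the step?

A: They are separated by a reaction energy of -17.1 kcal/mol in electronic energy between the separate, relaxed molecules of the two sides at ωB97M-V/def2-TZVP//B3LYP-D3(BJ)/def2-SVP in the gas phase. The blind forecast of -19.0 kcal/mol for the reaction energy in electronic energy between the separate, relaxed molecules of the two sides at ωB97M-V/def2-TZVP//B3LYP-D3(BJ)/def2-SVP in the gas phase was 1.9 kcal/mol too low, which counts as a hit.

B: What do other levels make of the same saddle point?

A: The barrier in electronic energy above the reactant at its lowest located minimum in the gas phase, always with the saddle point and the minima on both sides as optimised at B3LYP-D3(BJ)/def2-SVP, comes to 28.9 kcal/mol at B3LYP-D3(BJ)/def2-SVP, 27.0 kcal/mol at B3LYP-D3(BJ)/6-31G(d), 33.5 kcal/mol at PBE0-D3(BJ)/def2-SVP and 35.6 kcal/mol at ωB97M-V/def2-TZVP.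

B: Take the shifts one at a time.

A: Set against B3LYP-D3(BJ)/def2-SVP, B3LYP-D3(BJ)/6-31G(d)//B3LYP-D3(BJ)/def2-SVP lowers the barrier, counted from the reactant at its lowest located minimum, by 1.9 kcal/mol, both in electronic energy in the gas phase. Next, set against B3LYP-D3(BJ)/def2-SVP, PBE0-D3(BJ)/def2-SVP//B3LYP-D3(BJ)/def2-SVP raises the barrier, counted from the reactant at its lowest located minimum, by 4.6 kcal/mol, both in electronic energy in the gas phase.

B: And a continuum around the molecule?

A: Going from the gas phase to a conductor-like polarizable continuum model of acetonitrile at B3LYP-D3(BJ)/def2-SVP, in electronic energy, lowers the barrier, counted from the reactant at its lowest located minimum, by 2.5 kcal/mol, and going from the gas phase to the SMD (solvation model based on density) continuum model of acetonitrile at B3LYP-D3(BJ)/def2-SVP, in electronic energy, lowers the barrier, counted from the reactant at its lowest located minimum, by 3.0 kcal/mol.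

B: The other solvent?

A: Going from the gas phase to a conductor-like polarizable continuum model of toluene at B3LYP-D3(BJ)/def2-SVP, in electronic energy, lowers the barrier, counted from the reactant at its lowest located minimum, by 1.3 kcal/mol, and going from the gas phase to the SMD (solvation model based on density) continuum model of toluene at B3LYP-D3(BJ)/def2-SVP, in electronic energy, lowers the barrier, counted from the reactant at its lowest located minimum, by 1.7 kcal/mol.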